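Look at the step as drawn: `s1c([CH:8]=[O:10])c(cc1)-n1cccc1.C/[CH:9]=[CH:2]/[N:5]1[C@H]([C:3]([OH:7])=O)CCC1>>c1(-n2cccc2)c(scc1)[C@H:8]([OH:10])[C@H:9](/[CH:2]=[N+:5]1\[C@H]([C:3](=O)[O-:7])CCC1)C`. On the left, C8 is the aldehyde carbon, double-bonded to O10 and attached to a thiophene ring right next to its sulfur; the neighbouring ring carbon carries a pyrrole ring through its nitrogen. In the other molecule, C9 carries a methyl group and is double-bonded to C2, and C2 is bonded to N5 of the proline ring. What sits next to N5? A ring carbon bearing the acid group, with C3 and its O7-H7.

What must change? C8-C9 forms, O10-H7 forms and H7-O7 breaks. C2-C9 turns into a single bond, N5-C2 becomes a double bond and O10-C8 becomes a single bond. In the product, N5 carries a formal plus charge and O7 a formal minus charge. In kind, the step is an addition of a proline enamine to an aldehyde.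

How high is the barrier of this step? Which kind of energy do you quote, and from which zero do you count?

Take one convention to begin with: barriers start from the separated molecules, in gas-phase electronic energy, except where stated. Behind the coordinates and energies stands OrbMol v2, which is a neural network potential. The calculation finds a barrier of 4.6 kcal/mol, in electronic energy, above the separate molecules. One starting conformer lies behind the barrier.

Now turn to the kind of energy. What does free energy do to that number? The barrier from the isolated molecules grows by 15.8 kcal/mol when free energy (Grimme's treatment of low modes, 298 K, 1 atm) replaces electronic energy. The low modes after Grimme work like this: each vibration's entropy lies between that of a harmonic oscillator and that of a free rotor, the softer the vibration, the closer to the rotor, while zero-point energy and enthalpy stay harmonic. You then quote a barrier of 20.4 kcal/mol, in free energy, above the separate molecules.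

And the zero? Two partners offer two: the separated molecules are one, the pair they form is the other. The same saddle point also stands at a barrier of 17.0 kcal/mol, in electronic energy, above the partners' complex. From the two partners' complex the electronic barrier is 12.4 kcal/mol higher than from the isolated molecules. In free energy, you read a barrier of 18.3 kcal/mol, in free energy, above the partners' complex.

Where does the step lead? It has a reaction energy of 0.8 kcal/mol, in electronic energy, between the two end minima (the zero here is the complex, not the separate molecules). The potential was fitted to ωB97M-V/def2-TZVPD. A fit to DFT on related steps lowered the energy of the saddle point by three tenths of a kcal/mol. Electronic energies hold no zero-point energy, and a hydrogen moves in this step.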